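How high a barrier stands between these two partners and their product? A sceptic asks to see the drawing before any energy is named: `FC(C(=O)OCC)(F)C[C:6](C(OCC)=O)=[CH2:1].C1C[CH:9]CCC1>>C(OC([C:6](CC(F)(F)C(OCC)=O)[CH2:1][CH:9]1CCCCC1)=O)C`

The step is an addition of a carbon radical to the unsubstituted end of an alkene that bears a carbonyl group.

What can be read off the structures? In the substrate, C1 is a methylene carbon joined by a double bond to C6. C6 carries an ester group and a methylene link to a carbon that holds two fluorine atoms and a second ester group. The cyclohexyl radical has a ring of six carbons. C9 is its radical carbon. One bond forms, C1-C9, and none breaks. C1-C6 turns into a single bond, and in the product the radical carbon is C6, the atom that bears the ester group.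

The drawing leaves two matters open. How far apart do the two joining carbons stand at the transition state, and has the double bond changed much in length there?

For the new bond, the computed structure shows a C1-C9 distance of 2.38 Å at the transition state. Set beside it stands C1-C9 at 1.55 Å at the path's end. For the double bond, the computation returns C1-C6 of length 1.33 Å at the path's start and C1-C6 at 1.35 Å in the transition structure. Next comes C1-C6 at 1.49 Å at the path's product end.

Those are distances, and a distance is no energy. Before any height can be trusted, its basis has to be stated.

The energies and coordinates rest on OrbMol v2, which is a neural network potential. Energies are gas-phase electronic energy, counted from the two partners' complex.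

So how high is the climb? This step has a barrier that comes to 2.9 kcal/mol. And what lies on the far side of it? The two structures differ by a -30.7 kcal/mol reaction energy from one end of the path to the other. The barrier starts from one conformer and arrangement of the partners, and a lower one is not ruled out. The potential imitates ωB97M-V in def2-TZVPD.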